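Student: Could you walk me through this rearrangement and tell me how high its barrier is?

Tutor: Start with what sits on the reacting atoms in the reaction as drawn: `[H]/N=[C:1](/N/[C:2](C)=[CH:8]/C)[CH:9]=O>>[H]/N=[C:1]1/N[C:2]1(C)[CH:8](C)[CH:9]=O`. Two carbon-carbon bonds form, a carbon-carbon bond breaks and a carbon-carbon double bond becomes a single bond: this pattern the step shares with the other members of its class, steps that start from one molecule, all from a public data set, all recomputed at one level. In the steps of one class the same bonds change and the same ones share an atom; the members have at most 10 non-hydrogen atoms.

The reactant is an open chain. C1 carries three groups: an imine nitrogen with its hydrogen, the aldehyde carbon C9, and an amine nitrogen that also bears a hydrogen. That amine nitrogen links C1 to C2, which makes it the atom between these two reacting carbons. C2 bears a methyl group and is double-bonded to C8. C8 bears one hydrogen and a methyl group of its own. C9 holds the aldehyde oxygen and a hydrogen. The four reacting carbons start as two bonded pairs, C1 with C9 and C2 with C8, and C9 and C8 have no bond between them.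

In this step the C1-C9 bond breaks and the C9-C8 bond forms. The new C1-C2 bond closes across the amine nitrogen, and C2-C8 drops to a single bond. The product is new in two places. It has a three-membered ring of C1, the amine nitrogen and C2, with the imine nitrogen on C1 outside the ring. The aldehyde group now stands on C8, which bears a hydrogen and a methyl group beside it, and C2 now bears C1, the amine nitrogen, a methyl group and C8.

One level throughout, B3LYP-D3(BJ)/def2-SVP, gas phase, geometries and harmonic frequencies included; in this class one molecule passes through the saddle point; each barrier is taken from the minimum at the reactant end of the path. A barrier with zero-point energy is the electronic barrier plus the change in the energy that vibrations retain at absolute zero. This step's barrier is 70.1 kcal/mol in electronic energy and 68.7 kcal/mol with zero-point energy: a correction of -1.4 kcal/mol. 257 steps of the class are counted: their median correction is -2.0 kcal/mol, and four of five run from -3.1 kcal/mol to -1.3 kcal/mol; this step's correction lies inside that range. Taking 2.0 kcal/mol off the electronic barrier of each of these steps gave the one with zero-point energy to within 1.1 kcal/mol in at least four cases in five: the margin to keep. Checked on this step itself: 68.1 kcal/mol from the rule, 68.7 kcal/mol from the calculation, a distance of 0.6 kcal/mol, inside the margin.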